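`[H]/N=C(/C=O)O[CH:8]=[O:4]`

Let us draw the ring in which everything happens: three atoms, C8, H8 and O4, and they form that ring at the saddle point only. We start from `[H]/N=C(/C=O)O[CH:8]=[O:4]`, a formate ester in which C8 carries H8, is double-bonded to O4, and hangs by its other oxygen from the imine carbon. We end at `[H]/N=C(/C=O)[O+]=[C-:8][OH:4]`. Reading one drawing against the other, the hydrogen leaves carbon and lands on the neighbouring oxygen. C8-H8 breaks. O4-H8 forms. C8-O4 drops to a single bond. In the product as drawn, C8 has a formal negative charge and the bridging oxygen a formal positive one, with a double bond between them, while O4 has become a hydroxyl oxygen. The imine and the aldehyde on the other side of the molecule are drawn the same on both sides of the arrow, and we leave them alone.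

The whole step on the board is `[H]/N=C(/C=O)O[CH:8]=[O:4]>>[H]/N=C(/C=O)[O+]=[C-:8][OH:4]`. The saddle point and the two minima beside it were optimised at B3LYP-D3(BJ)/def2-SVP; every other level we look at is a single point on those geometries.

Now the questions. How high is the climb to a saddle point where a hydrogen bridges two directly bonded atoms? What does the product end cost against the reactant end? And how does the answer move when we change the level while keeping the geometries?

We fix our convention before any energy goes on the board: what follows is electronic energy at B3LYP-D3(BJ)/def2-SVP in the gas phase wherever nothing else is named, with each barrier counted from the minimum at the reactant end of the path.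

As for the climb, on the geometries optimised at B3LYP-D3(BJ)/def2-SVP, the saddle point's and those of the minima on both sides, the barrier in electronic energy above the minimum at the reactant end of the path in the gas phase comes to 81.8 kcal/mol at B3LYP-D3(BJ)/def2-SVP, 81.6 kcal/mol at B3LYP/def2-SVP, 81.0 kcal/mol at M06-2X/def2-TZVP and 79.4 kcal/mol at ωB97M-V/def2-TZVP.

Next we turn to the two ends of the path. At the geometry's own level the calculation gives a reaction energy of 46.4 kcal/mol in electronic energy between the minima at the two ends of the path at B3LYP-D3(BJ)/def2-SVP in the gas phase. With the dispersion term taken away it gives a reaction energy of 46.4 kcal/mol in electronic energy between the minima at the two ends of the path at B3LYP/def2-SVP//B3LYP-D3(BJ)/def2-SVP in the gas phase. Going on through the levels, we find a reaction energy of 43.2 kcal/mol in electronic energy between the minima at the two ends of the path at M06-2X/def2-TZVP//B3LYP-D3(BJ)/def2-SVP in the gas phase. The last entry in this column is a reaction energy of 42.5 kcal/mol in electronic energy between the minima at the two ends of the path at ωB97M-V/def2-TZVP//B3LYP-D3(BJ)/def2-SVP in the gas phase.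

Now we go back to the barrier and ask what each change of level does to it, in the same order. For the dispersion term, the calculation says that at B3LYP-D3(BJ)/def2-SVP, in electronic energy, the D3(BJ) dispersion term moves the barrier, counted from the minimum at the reactant end of the path, by 0.2 kcal/mol, which counts as about the same. For the next level along, we write that in electronic energy in the gas phase, the change from B3LYP-D3(BJ)/def2-SVP to M06-2X/def2-TZVP//B3LYP-D3(BJ)/def2-SVP moves the barrier, counted from the minimum at the reactant end of the path, by 0.8 kcal/mol, which counts as about the same. And for the final one, in electronic energy in the gas phase, the change from B3LYP-D3(BJ)/def2-SVP to ωB97M-V/def2-TZVP//B3LYP-D3(BJ)/def2-SVP lowers the barrier, counted from the minimum at the reactant end of the path, by 2.4 kcal/mol.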